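What could the forecaster go on? It saw the drawn structures and the bonds that change, and it saw no energy, no length and no charge. The reaction as drawn is `C=CC[N+:1](=[CH2:5])[O-:9].CC(=O)N(C)[CH:6]=[CH2:8]>>C=CC[N:1]1[CH2:5][C@H:6](N(C)C(C)=O)[CH2:8][O:9]1`. The step drawn here, read from left to right, is a 1,3-dipolar cycloaddition of a nitrone to an alkene. Partner A is `C=CC[N+:1](=[CH2:5])[O-:9]`, which bears N1, C5 and O9, and partner B is `[CH2:8]=[CH:6]N(C)C(C)=O`, which bears C6 and C8.

What can be read off the drawing? In partner A, C5 is a methylene end joined to N1 by a double bond, and N1 also bears O9 and an allyl group. In partner B, C6 carries the amide nitrogen and C8 is the methylene end of the double bond. Two new bonds are needed: C5-C6 forms and O9-C8 forms, and the product holds a ring of five atoms. C5-N1 drops to a single bond and C6-C8 drops to a single bond.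

What could one say from this about the climb? The forecaster reasoned that the open carbon end of partner A would make it a very willing dipole. It thought that the amide nitrogen would push electron density toward C8 and make that carbon the more nucleophilic one. It judged the pairing of C8 with O9 to be an imperfect match. The forecaster concluded that this mismatch would add to the barrier, while the willing dipole should hold it in check. The same mismatch was expected to leave the two forming bonds similar in length. C5-C6 should be a little shorter, since the carbon-carbon contact would organise the approach. O9-C8 was expected to trail slightly. An exothermic ring closure with such a barrier should give an early transition state, with both bonds still long.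

What has to be known first is the height of the climb. Unless the sentence names something else, read every energy as electronic energy at ωB97M-V/def2-TZVP on geometries from B3LYP-D3(BJ)/def2-SVP in the gas phase and every barrier as measured from the separated molecules. How does the energy divide between the two molecules? The 19.1 kcal/mol of electronic energy to distort partner A, the 13.9 kcal/mol of electronic energy to distort partner B and the electronic interaction energy of -20.6 kcal/mol between them add up to the barrier of 12.4 kcal/mol in electronic energy above the separated molecules at B3LYP-D3(BJ)/def2-SVP in the gas phase. The electronic distortion energy of partner B at B3LYP-D3(BJ)/def2-SVP in the gas phase, 13.9 kcal/mol, is smaller than that of partner A, 19.1 kcal/mol. Do the frontier orbitals single out one direction between the partners? The gap from the HOMO of partner A to the LUMO of partner B at B3LYP-D3(BJ)/def2-SVP, 5.7 eV, and the gap from the HOMO of partner B to the LUMO of partner A at B3LYP-D3(BJ)/def2-SVP, 5.6 eV, are about the same. The reference value for the climb is a 17.9 kcal/mol barrier above the separated molecules, in electronic energy at ωB97M-V/def2-TZVP//B3LYP-D3(BJ)/def2-SVP in the gas phase. The blind forecast of 16.0 kcal/mol for the barrier in electronic energy above the separated molecules at ωB97M-V/def2-TZVP//B3LYP-D3(BJ)/def2-SVP in the gas phase was 1.9 kcal/mol too low, which counts as a hit. And where does the step end? It closes with a reaction energy of -29.2 kcal/mol between the separate, relaxed molecules of the two sides, in electronic energy at ωB97M-V/def2-TZVP//B3LYP-D3(BJ)/def2-SVP in the gas phase.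

The energies say nothing yet about the geometry, and the next thing to ask for is the length of each forming bond at the saddle point. The optimised structure has C5-C6 at 2.12 Å at the transition state. The forecast of 2.20 Å for C5-C6 was 0.08 Å too long, which counts as a hit. The second contact needs its own number, and the calculation places O9-C8 at 2.02 Å. The forecast of 2.28 Å for O9-C8 was 0.26 Å too long. The guess that C5-C6 would be the shorter of the two forming bonds does not hold. Lengths need a yardstick, and the finished ring supplies one, with C5-C6 at 1.54 Å at the product end of the path and O9-C8 at 1.42 Å.

How far have the bonds come at the saddle point? Bond orders can answer that. The charges are IAO charges and the bond orders are of Wiberg's kind, in the IAO basis, at B3LYP-D3(BJ)/def2-SVP. The saddle point carries a C5-C6 bond order of 0.44 at the transition state and an O9-C8 bond order of 0.43. Alongside them stand a C5-N1 bond order of 1.32, a C6-C8 bond order of 1.42 and an N1-O9 bond order of 1.20. On average the two forming bonds stand at 45% of their change in bond order. C5-C6 and O9-C8 are about equally far along at the transition state, with a synchronicity of 0.98 at the transition state. Does the path pause anywhere on its way? The path has a single stage, and along the path C5-C6 and O9-C8 change together. Where on that path does the saddle point sit? The blind forecast that the transition state would be early does not hold: the saddle point is central.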